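`CO[C:5](=[CH2:7])[O:8][CH2:4]/[CH:3]=[CH:9]/CC(C)C`

Two bonds have to be dealt with before anything else: C7-C9 forms and O8-C4 breaks. The reactant `CO[C:5](=[CH2:7])[O:8][CH2:4]/[CH:3]=[CH:9]/CC(C)C` has C7 as the methylene end of a double bond to C5, and C5 carries both a methoxy group and O8. From O8 the chain runs through C4 and C3 to C9. The product is `CO[C:5]([CH2:7][C@H:9](CC(C)C)[CH:3]=[CH2:4])=[O:8]`. Reading the two drawings side by side, C5-O8 rises to a double bond and C4-C3 rises to a double bond. C7-C5 drops to a single bond, and C3-C9 drops to a single bond. All six changes belong to the same step, and C9 becomes a stereocentre that bears the isobutyl group.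

What shape does the saddle point take? In the optimised transition state the reacting atoms form a ring of six atoms, a chair. That structure, and the minima on both sides of it, come from one optimisation; every other level is a single point on those structures.

How high is the barrier, and in which convention is it counted? Here the level is B3LYP-D3(BJ)/def2-SVP in the gas phase and the energies are given in electronic energy, unless something else is named; a barrier is counted from the reactant at its lowest located minimum. On its own structures the step has a 19.8 kcal/mol barrier in electronic energy above the reactant at its lowest located minimum at B3LYP-D3(BJ)/def2-SVP in the gas phase. What does the step release? The answer is a -33.5 kcal/mol reaction energy in electronic energy between the separate, relaxed molecules of the two sides at B3LYP-D3(BJ)/def2-SVP in the gas phase.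

A sceptic now asks how much of that number belongs to the molecule and how much to the level. What happens when only the basis set is exchanged? Here, in electronic energy in the gas phase, the change from B3LYP-D3(BJ)/def2-SVP to B3LYP-D3(BJ)/def2-TZVP//B3LYP-D3(BJ)/def2-SVP lowers the barrier, counted from the reactant at its lowest located minimum, by 1.1 kcal/mol. The reaction energy is then a -33.3 kcal/mol reaction energy in electronic energy between the separate, relaxed molecules of the two sides at B3LYP-D3(BJ)/def2-TZVP//B3LYP-D3(BJ)/def2-SVP in the gas phase.

And if the basis set stays while the functional is exchanged? In that case, in electronic energy in the gas phase, the change from B3LYP-D3(BJ)/def2-SVP to PBE0-D3(BJ)/def2-SVP//B3LYP-D3(BJ)/def2-SVP raises the barrier, counted from the reactant at its lowest located minimum, by 2.7 kcal/mol.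

Three levels remain in which both parts differ from the starting one. For the next of them, in electronic energy in the gas phase, the change from B3LYP-D3(BJ)/def2-SVP to M06-2X/6-311+G(d,p)//B3LYP-D3(BJ)/def2-SVP raises the barrier, counted from the reactant at its lowest located minimum, by 5.0 kcal/mol. Its reaction energy is a -33.8 kcal/mol reaction energy in electronic energy between the separate, relaxed molecules of the two sides at M06-2X/6-311+G(d,p)//B3LYP-D3(BJ)/def2-SVP in the gas phase. Then, in electronic energy in the gas phase, the change from B3LYP-D3(BJ)/def2-SVP to ωB97X-D/def2-TZVP//B3LYP-D3(BJ)/def2-SVP raises the barrier, counted from the reactant at its lowest located minimum, by 5.1 kcal/mol. Next, in electronic energy in the gas phase, the change from B3LYP-D3(BJ)/def2-SVP to ωB97M-V/def2-TZVP//B3LYP-D3(BJ)/def2-SVP raises the barrier, counted from the reactant at its lowest located minimum, by 4.9 kcal/mol.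

Which figure is one then quoting when one speaks of the barrier of this step? Set side by side for this one saddle point, keeping the structures of the saddle point and of the minima on both sides as B3LYP-D3(BJ)/def2-SVP gave them, the barrier in electronic energy above the reactant at its lowest located minimum in the gas phase is 19.8 kcal/mol at B3LYP-D3(BJ)/def2-SVP, 18.7 kcal/mol at B3LYP-D3(BJ)/def2-TZVP, 24.9 kcal/mol at M06-2X/6-311+G(d,p), 22.5 kcal/mol at PBE0-D3(BJ)/def2-SVP, 24.7 kcal/mol at ωB97M-V/def2-TZVP and 25.0 kcal/mol at ωB97X-D/def2-TZVP.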